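The question is which bonds change in the step `COC(=O)[c:6]1[n:2][n:1][n:3](-c2ccc(C#N)cc2)[n:5]1>>COC(=O)[C:6]#[N+:5][N-:3]c1ccc(C#N)cc1.[N:2]#[N:1]`, and what margin belongs on a further step of its class.

C6-N2 and N3-N1 are the two bonds that break, and no pair of atoms that stands unbonded in the reactant is bonded in the products.

The step drawn here, read from left to right, is a loss of dinitrogen from a 2-substituted tetrazole to a nitrile imine.

The reactant, `COC(=O)[c:6]1[n:2][n:1][n:3](-c2ccc(C#N)cc2)[n:5]1`, holds a five-membered ring of one carbon and four nitrogens. Read round the ring, the atoms run C6, N2, N1, N3, N5, with N5 bonded back to C6. The ring carbon C6 carries a methyl ester group through its carbonyl carbon. N3 carries a phenyl ring with a cyano group at the para position. N2 and N1, the adjacent pair of the ring, bear no substituent, and N5 bears none either.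

The right side holds two molecules. One is dinitrogen, `[N:2]#[N:1]`, made of N2 and N1 alone, and N1-N2 is drawn there as a triple bond. The other is the nitrile imine, `COC(=O)[C:6]#[N+:5][N-:3]c1ccc(C#N)cc1`, an open chain that keeps the three former ring atoms C6, N5 and N3. In it, C6-N5 is drawn as a triple bond, N5 has a formal positive charge and N3 a formal negative charge, and the molecule is neutral overall. C6 has three bonded partners on the left and two on the right: N5 and the carbonyl carbon of the ester. N3 likewise has three on the left and two on the right: N5 and the ring carbon of the cyanophenyl group.

One set of geometries, optimised at B3LYP-D3(BJ)/def2-SVP, serves both levels; the energies are electronic, in the gas phase; each reaction energy is taken between the separate, relaxed molecules of the two sides.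

For this step the calculation gives a reaction energy of 14.1 kcal/mol at M06-2X/def2-TZVP and of 18.1 kcal/mol at ωB97M-V/def2-TZVP; the shift is +4.0 kcal/mol.

For this class (274 counted steps), the same change of level shifts the reaction energy by +3.6 kcal/mol in the median, by +3.0 kcal/mol to +5.4 kcal/mol in eight of ten; among those counted, this step lies inside that span.

As to a further step of the class, add 3.6 kcal/mol to the value at M06-2X/def2-TZVP, and the result estimates its reaction energy at ωB97M-V/def2-TZVP, with a margin of 1.8 kcal/mol, as far as that span reaches from the median; what the margin covers is the shift's spread among the counted steps, not the error of either level.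

On this step: 14.1 kcal/mol plus 3.6 kcal/mol gives 17.7 kcal/mol; at ωB97M-V/def2-TZVP the calculation gives 18.1 kcal/mol, 0.4 kcal/mol away, inside the margin.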